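`C/[N:4]=[N+:1](\C)[N-:7]c1ccccc1.Br[C:8]#[CH:5]>>C[N:4]1[N:1](C)[N:7](c2ccccc2)[C:8](Br)=[CH:5]1`

`C/[N:4]=[N+:1](\C)[N-:7]c1ccccc1F.Br[C:8]#[CH:5]>>C[N:4]1[N:1](C)[N:7](c2ccccc2F)[C:8](Br)=[CH:5]1`

Taken from left to right as drawn, each of the two reactions is a 1,3-dipolar cycloaddition of an azimine to an alkyne.

Start with what the phenyl member and the 2-fluorophenyl member share. Each has the same alkyne on the left-hand side, with bromine on C8 and hydrogen on C5. Each also has the same chain of three nitrogens, N4, N1 and N7, with one methyl group on N4 and another on N1. As drawn, that chain has a double bond between N4 and N1, a plus charge on N1 and a minus charge on N7.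

The right-hand side of each member is one molecule, a five-membered ring of N4, N1, N7, C8 and C5, and it carries no formal charges. Two bonds are new: N4-C5 forms and N7-C8 forms. No link between two atoms is lost outright. N4-N1 drops to a single bond, and C5-C8 drops from a triple to a double bond.

One group separates the members. The phenyl member has a plain phenyl ring on N7. The 2-fluorophenyl member has a fluorine on that ring, on the ring carbon next to the one bonded to N7. On both sides of each reaction the ring stands directly on N7, an atom that gains a new bond. The fluorine stands on none of the atoms whose bonds change; it is three bonds away from N7.

Right-hand side less left-hand side, taken between the separate, relaxed molecules of the two sides: that is either member's reaction energy; at neither level is a structure relaxed again: reactants and products stand as optimised at B3LYP-D3(BJ)/def2-SVP; a difference of 1.0 kcal/mol or less is too close to call; above that, the lower reaction energy is the more negative or less positive one; only the level changes; the reaction energies stay electronic and in the gas phase.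

At B3LYP-D3(BJ)/def2-SVP the reaction energy of the phenyl member is -59.2 kcal/mol and that of the 2-fluorophenyl member -59.3 kcal/mol, 0.1 kcal/mol from each other: no lower member is named.

The phenyl member's reaction energy at ωB97M-V/def2-TZVP amounts to -61.1 kcal/mol, the 2-fluorophenyl member's to -58.5 kcal/mol: a difference of 2.6 kcal/mol, and the phenyl member lies lower.

The 2-fluorophenyl member's reaction energy less the phenyl member's equals the energy of an exchange on paper, in which the 2-fluorophenyl member's reaction runs forwards and the phenyl member's backwards.

The phenyl member's reaction energy shifts by -1.9 kcal/mol between B3LYP-D3(BJ)/def2-SVP and ωB97M-V/def2-TZVP; the 2-fluorophenyl member's shifts by +0.8 kcal/mol; the difference was -0.1 kcal/mol and becomes +2.6 kcal/mol: a change of 2.7 kcal/mol.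

For this class the count runs over 570 pairs, which draw on 377 reactions: the median shift of a reaction energy is 1.6 kcal/mol in size, the median change of a difference 1.1 kcal/mol; eight in ten differences change by 2.0 kcal/mol or less; a lower member is named at B3LYP-D3(BJ)/def2-SVP in 447 pairs; at ωB97M-V/def2-TZVP that member stays lower in 417, gives way in 1, and the call is too close in 29; the pairs counted for the class include this pair.

For a pair of the class that was not counted, take the difference at ωB97M-V/def2-TZVP to be its value at B3LYP-D3(BJ)/def2-SVP: within 2.0 kcal/mol of that value eight times out of ten; the ranking is kept in 417 of 447 ranked pairs; one reaction energy alone shifts by 1.6 kcal/mol in the median, more than the 1.1 kcal/mol of a difference but short of double; agreement between the two settings is counted; the accuracy of either level is a separate matter.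

In this pair the difference changes by 2.7 kcal/mol, outside the rule's 2.0 kcal/mol; at B3LYP-D3(BJ)/def2-SVP no lower member can be named, while at ωB97M-V/def2-TZVP the phenyl member lies lower.

How often such an estimate holds was counted on some computed cases of the class; for further cases it may hold less often.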